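Read off the drawing `O=[C:9]1[CH2:2][C@:7](c2ccccc2)(c2ccccc2F)[O:5]1>>O=[C:9]=[O:5].Fc1ccccc1[C:7](c1ccccc1)=[CH2:2]`, C7 carries a phenyl group and a fluorophenyl group, and its neighbour C2 is a methylene group. The step drawn here, read from left to right, is a loss of carbon dioxide from a beta-lactone ([2+2] cycloreversion to an alkene). The reactant is a four-membered ring of C9, C2, C7 and O5. C9 is the carbonyl carbon of the lactone: it holds an exocyclic oxygen by a double bond and is singly bonded to the ring oxygen O5 and to C2. C2 bears two hydrogens and links C9 to C7. C7 is bonded to O5, to C2 and to the two aryl groups, and it holds no hydrogen. Its four neighbours differ, and the drawing fixes its configuration. In the fluorophenyl group, the fluorine stands on the ring carbon next to the one bonded to C7. Two bonds break in this step: C2-C9 and C7-O5. C2-C7 rises to a double bond. O5-C9 rises to a double bond. The products are two separate molecules. One is the alkene, in which C2 is a terminal methylene end and C7 has three neighbours, the two aryl groups and C2, and is no stereocentre. The other is carbon dioxide, in which C9 is double-bonded to O5 and to the former carbonyl oxygen. No structure was relaxed in a solvent model: each such model acts on the gas-phase geometries as they are; the zero of every barrier is the reactant at its lowest located minimum; all barriers rest on electronic energies from B3LYP-D3(BJ)/def2-SVP. For this step a barrier of 29.7 kcal/mol in the gas phase stands beside one of 26.0 kcal/mol in a conductor-like polarizable continuum model of toluene; that makes a shift of -3.7 kcal/mol. Looking at all 172 counted steps of this class, this change of medium moves the barrier by -2.1 kcal/mol in the median; -3.5 kcal/mol to -0.3 kcal/mol covers eight of ten steps; this step is one of the counted; it lies below that span. As for a further step of this class, the barrier in the gas phase less 2.1 kcal/mol serves as the estimate of the one in the conductor-like model of toluene, plus or minus 1.8 kcal/mol (so far does the span reach from its median); such a margin leaves the continuum model's own error aside; with 1.8 kcal/mol of margin on 2.1 kcal/mol, eight cases of ten share the sign of the shift, while its size runs from -3.5 kcal/mol to -0.3 kcal/mol. This step's barrier by the rule is 29.7 kcal/mol less 2.1 kcal/mol, which is 27.6 kcal/mol; the barrier computed in the conductor-like model of toluene is 26.0 kcal/mol; the two lie 1.6 kcal/mol apart, inside the margin; with nothing taken off the gap would be 3.7 kcal/mol; a step past the span's end nearer the median may still be inside the margin, which goes by the longer side. With the geometries unchanged, a better level, ωB97M-V/def2-TZVP, gives this step a gas-phase barrier of 36.8 kcal/mol.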